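`C[C:2]#[N+:5][S-:4].CC(C)N(C)[C:6]#[N:7]>>CC(C)N(C)[c:6]1[s:4][n:5][c:2](C)[n:7]1`

`[CH:2]#[N+:5][S-:4].CC(C)N(C)[C:6]#[N:7]>>CC(C)N(C)[c:6]1[s:4][n:5][cH:2][n:7]1`

The pair shown is made of two reactions of a single class: each time, from left to right as drawn, a 1,3-dipolar cycloaddition of a nitrile sulfide to a cyano group.

Both members share one partner on the left-hand side: the cyano compound, whose carbon C6 is triple-bonded to N7 and carries an amino nitrogen with a methyl and an isopropyl group. Beside it stands a nitrile sulfide, the chain C2, N5, S4, with the triple bond C2-N5, a positive formal charge on N5 and a negative one on S4. The right-hand side of both members holds a single molecule, a five-membered ring running S4, N5, C2, N7, C6 and back to S4. That ring has two bonds that the left-hand side lacks: C2-N7 forms and S4-C6 forms. No link between two atoms is gone. C2-N5 and N7-C6, triple bonds on the left-hand side, are ring bonds on the right-hand side, and the two formal charges are absent there. The one group that changes stands on C2: a methyl group in the methyl member, a hydrogen atom in the hydrogen member. On the left-hand side it sits on the carbon end of the nitrile sulfide. On the right-hand side it sits on the ring carbon between N5 and N7. On both sides C2 is an atom whose bonds change, and the group is bonded directly to it.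

One definition serves both members: right-hand side less left-hand side, taken between the separate, relaxed molecules of the two sides; at neither level is a structure relaxed again: reactants and products stand as optimised at B3LYP-D3(BJ)/def2-SVP; a difference of 1.0 kcal/mol or less is too close to call; above that, the lower reaction energy is the more negative or less positive one; gas phase and electronic energy are common to the four reaction energies.

The methyl member has a reaction energy of -59.7 kcal/mol at B3LYP-D3(BJ)/def2-SVP, the hydrogen member one of -63.0 kcal/mol; the difference comes to 3.3 kcal/mol, and the lower value belongs to the hydrogen member.

The reaction energies at ωB97M-V/def2-TZVP are -63.7 kcal/mol (the methyl member) and -66.7 kcal/mol (the hydrogen member); the two differ by 3.0 kcal/mol, with the hydrogen member the lower.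

Run the hydrogen member's reaction forwards and the methyl member's backwards, on paper: the energy of that exchange is the hydrogen member's reaction energy less the methyl member's.

The shifts from B3LYP-D3(BJ)/def2-SVP to ωB97M-V/def2-TZVP are -4.0 kcal/mol (the methyl member) and -3.7 kcal/mol (the hydrogen member); the difference between the two changes by 0.3 kcal/mol, from -3.3 kcal/mol to -3.0 kcal/mol.

Within the class (40 counted pairs from 30 reactions), by size, reaction energies shift by 4.3 kcal/mol in the median and differences change by 0.4 kcal/mol; eight in ten differences change by no more than 2.1 kcal/mol; 32 pairs can be ranked at B3LYP-D3(BJ)/def2-SVP, and at ωB97M-V/def2-TZVP the ranking is unchanged in 31, reversed in none and lost, as too close, in 1; this pair is one of the pairs counted for the class.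

In the case of one more pair from this class, the difference at ωB97M-V/def2-TZVP can be put equal to the one at B3LYP-D3(BJ)/def2-SVP, a rule that is off by 2.1 kcal/mol or less eight times out of ten; the ranking is kept in 31 of 32 ranked pairs; one reaction energy alone shifts by 4.3 kcal/mol in the median, at least double the 0.4 kcal/mol of a difference; what is measured is the change of level, not the error of either level.

In this pair the difference changes by 0.3 kcal/mol, within the rule's 2.1 kcal/mol; the ranking is the same both times: the hydrogen member lies lower at B3LYP-D3(BJ)/def2-SVP and at ωB97M-V/def2-TZVP.

How often such an estimate holds was counted on some computed cases of the class; for further cases it may hold less often.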